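Two paths leave one starting skeleton, and what has to be known at the outset is what actually separates them. The ZZ-alkenes path is drawn as `C[C@@H:2](c1ccc(Br)cc1)/[CH:8]=[CH:1]\[CH:4]=[CH2:9]>>C/[C:2](c1ccc(Br)cc1)=[CH:8]/[CH:1]=[CH:4]\[CH3:9]`. The EZ-alkenes path starts from `[CH2:9]=[CH:4]/[CH:1]=[CH:8]\[C@H:2](C)c1ccc(Br)cc1`, the same connectivity with the opposite stereo mark at C2, and ends at `C/C=C\C=C(/C)c1ccc(Br)cc1`. The two starting drawings are mirror images, and either enantiomer can take either path.

What do the drawings demand of the atoms? C2 carries a methyl group, a bromophenyl ring, H2 and the chain C8, C1, C4, C9. In that chain C8 and C1 share a double bond, and C4 and C9 share another. On both paths H2-C2 breaks and H2-C9 forms: one hydrogen travels from one end of a chain of five carbons to the other. C2-C8 rises to a double bond, and C8-C1 drops to a single bond. C1-C4 rises to a double bond, and C4-C9 drops to a single bond.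

A count of the hydrogens gives a check on this. C2 holds one hydrogen in the reactant and none in the product. C9 holds two and then three, and the product has a new methyl group at the C9 end, beside the one that stays on C2. The bromophenyl ring stays on C2 throughout, and its bromine is untouched.

The list of bonds offers no fork, then. The fork lies in the names. The two products differ in the arrangement around the double bond between C2 and C8, and they share one arrangement around the double bond between C1 and C4.

That leaves three open questions. How has the hydrogen transfer come along at each transition state? How high is the barrier on each path? And what, if anything, separates the two transition states?

Progress along a bond needs a measure, and here by bond order is meant the Wiberg bond order in the IAO basis, at B3LYP-D3(BJ)/def2-SVP. Which has come further at the ZZ-alkenes transition state, the breaking H2-C2 or the forming H2-C9? H2-C2 and H2-C9 are about equally far along at the ZZ-alkenes transition state. The same question goes to the other path, with its other arrangement at C2 and C8. In the calculation, at the EZ-alkenes transition state, H2-C2 and H2-C9 are about equally far along.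

Heights need a stated convention: the setting, unless another is named: electronic energy, ωB97M-V/def2-TZVP//B3LYP-D3(BJ)/def2-SVP, the gas phase, with a barrier measured from the reactant at its lowest located minimum. How high, then, does each transition state stand? From the ZZ-alkenes path to the EZ-alkenes path the barrier in electronic energy above the reactant at its lowest located minimum at ωB97M-V/def2-TZVP//B3LYP-D3(BJ)/def2-SVP in the gas phase goes up by 1.8 kcal/mol, from 37.7 kcal/mol to 39.5 kcal/mol. Which path do the computed barriers favour? The ZZ-alkenes path is favoured over the EZ-alkenes path, of the paths computed.

A gap in the barriers invites a closer look at the two saddle points. Do they differ in how much of the bond change has been made by the time they are reached? On that measure, the two paths are about the same in the mean share of their change in bond order that the two forming and breaking bonds have made, the share of its change in bond order that H2-C9 has made, the share of its change in bond order that H2-C2 has made and the synchronicity, all at the transition state. And where does each saddle point stand along its path? The transition state is central in both paths.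

The products remain to be compared. They carry the same bonds and part ways in one arrangement alone. How do their reaction energies compare? The reaction energy in electronic energy between the reactant and the product, each at its lowest located minimum at ωB97M-V/def2-TZVP//B3LYP-D3(BJ)/def2-SVP in the gas phase on the ZZ-alkenes path, -4.9 kcal/mol, and that on the EZ-alkenes path, -4.7 kcal/mol, are about the same.

A last question concerns the method behind the geometries: what barriers does it give by itself? The barrier in electronic energy above the reactant at its lowest located minimum at B3LYP-D3(BJ)/def2-SVP in the gas phase on the EZ-alkenes path, 35.7 kcal/mol, is higher than that on the ZZ-alkenes path, 33.3 kcal/mol.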